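`c1csc(/[CH:2]=[CH:7]/[CH:3]=[CH2:1])c1.FC[CH:9]=[O:8]`

A thiophene ring sits on C2 of `c1csc(/[CH:2]=[CH:7]/[CH:3]=[CH2:1])c1`, at one end of the chain C2, C7, C3, C1, while the other end, C1, is a bare methylene end. In `FC[CH:9]=[O:8]`, a fluoromethyl group sits on the carbonyl carbon C9, next to the oxygen O8. The drawn product is `FC[C@H:9]1[CH2:1][CH:3]=[CH:7][C@@H:2](c2cccs2)[O:8]1`, with both groups on ring carbons that flank O8.

The step drawn here, read from left to right, is a hetero-Diels-Alder reaction of a diene with a heterodienophile.

Two bonds form, C1-C9 and C2-O8, and they close a six-membered ring that contains O8. In the same step C3-C7 rises to a double bond, C1-C3 drops to a single bond, C7-C2 drops to a single bond and C9-O8 drops to a single bond. The saddle point and the minima on both sides were optimised at B3LYP-D3(BJ)/def2-SVP in gas phase, and every other level in this discussion is a single point on those structures. At the saddle point the reacting atoms form a ring of six atoms, in the endo arrangement.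

How high is the barrier at the level of the optimisation? What does each change of level do to that number, and in which direction? And what becomes of the reaction energy on the same structures? The discussion is confined to this one saddle point and these five levels.

Unless the sentence names something else, read every energy as electronic energy at B3LYP-D3(BJ)/def2-SVP in the gas phase and every barrier as measured from the separated molecules. Take the shifts before the barriers themselves, one level at a time. The first single point changes the basis set alone: in electronic energy in the gas phase, the change from B3LYP-D3(BJ)/def2-SVP to B3LYP-D3(BJ)/6-31G(d)//B3LYP-D3(BJ)/def2-SVP moves the barrier, counted from the separated molecules, by 0.8 kcal/mol: the two values count as about the same. A change of functional and basis set at once comes next: in electronic energy in the gas phase, the change from B3LYP-D3(BJ)/def2-SVP to M06-2X/def2-TZVP//B3LYP-D3(BJ)/def2-SVP raises the barrier, counted from the separated molecules, by 6.0 kcal/mol. Then come two levels that share a functional and differ in basis set. For the first of them, in electronic energy in the gas phase, the change from B3LYP-D3(BJ)/def2-SVP to ωB97X-D/6-311+G(d,p)//B3LYP-D3(BJ)/def2-SVP raises the barrier, counted from the separated molecules, by 4.7 kcal/mol. For the second, in electronic energy in the gas phase, the change from B3LYP-D3(BJ)/def2-SVP to ωB97X-D/def2-TZVP//B3LYP-D3(BJ)/def2-SVP raises the barrier, counted from the separated molecules, by 6.4 kcal/mol.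

With the direction of each shift in hand, the barriers themselves can be set out in the same sequence. Level after level on the same structures (the saddle point and the minima on both sides, from B3LYP-D3(BJ)/def2-SVP), the barrier in electronic energy above the separated molecules in the gas phase reads 14.4 kcal/mol at B3LYP-D3(BJ)/def2-SVP, 13.6 kcal/mol at B3LYP-D3(BJ)/6-31G(d), 20.4 kcal/mol at M06-2X/def2-TZVP, 19.1 kcal/mol at ωB97X-D/6-311+G(d,p) and 20.8 kcal/mol at ωB97X-D/def2-TZVP.

Now the reaction energies, taken in the same sequence of levels. For the step from the two reactants to the ring, the calculation arrives at a -23.3 kcal/mol reaction energy between the separate, relaxed molecules of the two sides, in electronic energy at B3LYP-D3(BJ)/def2-SVP in the gas phase. The next single point puts the step at a -23.5 kcal/mol reaction energy between the separate, relaxed molecules of the two sides, in electronic energy at B3LYP-D3(BJ)/6-31G(d)//B3LYP-D3(BJ)/def2-SVP in the gas phase. With the third level comes a -25.7 kcal/mol reaction energy between the separate, relaxed molecules of the two sides, in electronic energy at M06-2X/def2-TZVP//B3LYP-D3(BJ)/def2-SVP in the gas phase. The last two levels carry a -25.0 kcal/mol reaction energy between the separate, relaxed molecules of the two sides, in electronic energy at ωB97X-D/6-311+G(d,p)//B3LYP-D3(BJ)/def2-SVP in the gas phase and a -23.7 kcal/mol reaction energy between the separate, relaxed molecules of the two sides, in electronic energy at ωB97X-D/def2-TZVP//B3LYP-D3(BJ)/def2-SVP in the gas phase.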